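Bonds to account for in `CC(=O)N(C)[C@@]1(C)C[C@@H:4]2[CH:9]=[CH:3][C@H:2]1[N:6]=[N:1]2>>CC(=O)N(C)[C@@]1(C)C[CH:4]=[CH:9][CH:3]=[CH:2]1.[N:1]#[N:6]`: C4-N1 and N6-C2 break, and no bond appears between a new pair of atoms. The step drawn here, read from left to right, is a retro-Diels-Alder loss of dinitrogen from the bicyclic adduct of an azine and an alkene. The left side is one molecule, `CC(=O)N(C)[C@@]1(C)C[C@@H:4]2[CH:9]=[CH:3][C@H:2]1[N:6]=[N:1]2`. Its six-membered carbon ring runs through C2, C3, C9, C4, a methylene carbon and a substituted ring carbon. N6 and N1 bridge that ring from C2 to C4, and these two nitrogens are joined by a double bond. The right side is two molecules: the cyclohexadiene `CC(=O)N(C)[C@]1(C)[CH:2]=[CH:3][CH:9]=[CH:4]C1` and dinitrogen `[N:1]#[N:6]`. N1-N6 is drawn as a double bond in the reactant and as a triple bond in dinitrogen. C3-C9 drops to a single bond. C4-C9 rises to a double bond, and C2-C3 rises to a double bond as well. As for substituents, C2, C3, C9 and C4 each carry one hydrogen. The other ring neighbour of C2 is the substituted carbon, which bears a methyl group and an amide nitrogen; that nitrogen has a methyl group and an acetyl group on it. The other ring neighbour of C4 is the methylene carbon. The energies are electronic, in the gas phase; by reaction energy is meant the difference between the separate, relaxed molecules of the two sides; both levels are run on one set of geometries, from B3LYP-D3(BJ)/def2-SVP. This step's reaction energy reads -39.1 kcal/mol at B3LYP/def2-SVP and -33.2 kcal/mol at B3LYP-D3(BJ)/def2-SVP; the shift is +5.9 kcal/mol. Over 538 counted steps of this class, the shift has a median of +5.4 kcal/mol, eight of ten from +4.8 kcal/mol to +5.9 kcal/mol; this step, one of those counted, lies at the upper end of that span. For a further step of this class, add 5.4 kcal/mol to its reaction energy at B3LYP/def2-SVP to estimate the one at B3LYP-D3(BJ)/def2-SVP, usually to within 0.6 kcal/mol, that span's farthest reach from its median; that margin is on the change of level alone. For this step the rule yields -39.1 kcal/mol plus 5.4 kcal/mol, that is -33.7 kcal/mol; at B3LYP-D3(BJ)/def2-SVP the calculation gives -33.2 kcal/mol, a gap of 0.5 kcal/mol, inside the margin.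

How often such an estimate holds was counted on some computed cases of the class; for further cases it may hold less often.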